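What changes between these two molecules, and at which atoms does the change take place?

Start with the groups on the reacting atoms in the drawing, `COC[C:8](=[O:9])[N:5](C)[Si:2](C)(C)C>>COC/[C:8]([O:9][Si:2](C)(C)C)=[N:5]\C`. N5 carries a methyl group and a trimethylsilyl group, whose silicon is Si2, and it is also joined to the carbonyl carbon C8. C8 holds the carbonyl oxygen O9 and a methoxymethyl group, in which a methylene carbon links C8 to the ether oxygen and its methyl group. As drawn, from left to right, this step is a 1,3-shift of a silyl group from nitrogen to oxygen.

The molecule on the left is an amide of methoxyacetic acid with a silyl group on its nitrogen. The molecule on the right is a silyl imidate. Both sides hold the same atoms, so the two are isomers. The Si2-O9 bond is new on the product side, and the Si2-N5 bond is gone. O9 has one neighbour on the left, C8, and two on the right, C8 and Si2. N5 has three neighbours on the left and two on the right, C8 and its methyl group. In the drawing, C8-O9 drops to a single bond, and N5-C8 rises to a double bond.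

By reaction energy is meant the difference between the reactant and the product, each at its lowest located minimum; the two levels differ in how the energy is computed, not in the structures: the geometries are those of B3LYP-D3(BJ)/def2-SVP; all energies are electronic energies in the gas phase. This step's reaction energy is 4.3 kcal/mol at B3LYP-D3(BJ)/def2-SVP and 2.4 kcal/mol at ωB97M-V/def2-TZVP, a shift of -1.9 kcal/mol. Within the class, over 198 counted steps, shifts run from -2.9 kcal/mol to -1.3 kcal/mol in eight cases of ten, with a median of -1.7 kcal/mol; this step is among those counted and lies inside that span. On a further step of the class, the class's rule gives that step's reaction energy at ωB97M-V/def2-TZVP as the one at B3LYP-D3(BJ)/def2-SVP less 1.7 kcal/mol, give or take 1.2 kcal/mol, as far as that span reaches from the median; such a margin covers the move from one level to the other and says nothing of the error left at the second. For this step the rule yields 4.3 kcal/mol less 1.7 kcal/mol, that is 2.6 kcal/mol; the value computed at ωB97M-V/def2-TZVP is 2.4 kcal/mol; the two values lie 0.2 kcal/mol apart, inside the margin.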